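Two fluorines and an allyl group sit on boron, and a difluoromethyl group and a methylene carbon sit on the nitrogen next to it, in the step drawn as `FC(F)[N+:9]([B-:7](F)(F)[CH2:3][CH:8]=[CH2:6])=[CH2:2]>>FC(F)[N:9]([B:7](F)F)[CH2:2][CH2:6][CH:8]=[CH2:3]`. As drawn, from left to right, this step is a transfer of the allyl group from boron to the imine carbon within the adduct of an allylborane with an imine, over a ring of six, giving an aminoborane. The reactant carries a formal positive charge on N9 and a formal negative charge on B7, and a single bond joins these two atoms. N9 holds the difluoromethyl group and a double bond to C2, which bears two hydrogens. B7 holds its two fluorines and C3, a methylene carbon of the allyl group; C3 is singly bonded to C8, and C8 is doubly bonded to C6, the methylene end of the chain. C6-C2 forms as a new bond, and C3-B7 breaks. C8-C3 rises to a double bond, C6-C8 drops to a single bond, and N9-C2 drops to a single bond. In the product, C2 stands between N9 and C6, C3 is the methylene end of the chain, B7 has three bonds, and neither B7 nor N9 bears a formal charge. All barriers rest on electronic energies from B3LYP-D3(BJ)/def2-SVP; the geometries are those optimised in the gas phase, and a solvent model enters by single-point energies on them; barriers are heights above the reactant at its lowest located minimum. The transition state computed for this step is a boat. For this step a barrier of 5.0 kcal/mol in the gas phase stands beside one of 7.1 kcal/mol in a conductor-like polarizable continuum model of acetonitrile; the shift with the change of medium is +2.1 kcal/mol. With 81 steps of this class counted, a median shift of +2.1 kcal/mol is found, and a span of +0.9 kcal/mol to +3.2 kcal/mol for eight of ten; this step belongs to those counted and lies within that span. As for a further step of this class, its barrier in the gas phase plus 2.1 kcal/mol stands for the one in the conductor-like model of acetonitrile; the margin on that is 1.2 kcal/mol (so far does the span reach from its median); the margin is on the shift alone, not on how true the continuum model is; with 1.2 kcal/mol of margin on 2.1 kcal/mol, eight cases of ten share the sign of the shift, while its size runs from +0.9 kcal/mol to +3.2 kcal/mol. For the step at hand, 5.0 kcal/mol plus 2.1 kcal/mol gives 7.1 kcal/mol, the very value computed in the conductor-like model of acetonitrile, to the tenth; with nothing added the gap would be 2.1 kcal/mol.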